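How high is the barrier in this amide? We start at the board with the drawing: `c1(CC(=O)N(c2cc(F)ccc2)[C@@H:7](c2c(C)cccc2)[C:5]([NH:3][c:4]2[c:2](cccc2)C)=[O:6])sccc1`. The moving part is C5-N3, which joins the carbonyl carbon C5, bearing O6, to the nitrogen N3, which carries H3 and a methylphenyl ring through C4. What happens here is a turn about the carbon-nitrogen bond in an N-aryl amide. That ring holds its methyl on C2, beside C4, and the other neighbour of C5 is C7. On C7 we count a hydrogen, another methylphenyl ring and a tertiary amide nitrogen, which bears a fluorophenyl ring and a thienylacetyl group. Structures and energies are those of OrbMol v2, which is a neural network potential.

The forecast was blind: the forecaster saw the drawing, the type of step and a note on the start, and no number. The forecaster reasoned that turning about C5-N3 had to break the overlap between the nitrogen lone pair and the carbonyl, and placed the methylphenyl ring on the O6 side at the start, with the end state pressing that ring against the congested C7 centre and lying well uphill. An aryl group on nitrogen seemed to cheapen the turn, as the lone pair was already partly shared with the ring and some of that sharing came back at the saddle point, though the ortho methyl twisted the ring and weakened the help. Against that stood H3, which could likely reach the tertiary amide carbonyl in an internal hydrogen bond that rotation lost, and the substituents on C7, which obstructed the passing ring. The forecaster therefore pictured the ring going by on the less hindered side, with the nitrogen pyramidalised. With its donation into the carbonyl gone, the nitrogen was judged to leave C5-N3 a near-single bond at the transition state. On these grounds the forecaster committed to a figure for the barrier and a length for the axis.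

Now we put the calculation on the board, energies first. Gas-phase electronic energy is meant, counted from the starting minimum, except where stated. We find a saddle point 18.3 kcal/mol above the start in electronic energy, and beside it we write a barrier of 17.3 kcal/mol in free energy (298 K, one atmosphere, low modes after Grimme). A single starting conformer underlies the barrier. The guess of 17.0 kcal/mol for the barrier in electronic energy proved 1.3 kcal/mol too low. End minus start comes to -0.2 kcal/mol in electronic energy, and the two count as level; in free energy at 298 K the end lies at -0.1 kcal/mol against the start. At this level of theory and from this start, the end lies lower than the forecaster's guess, which put it well uphill. OrbMol v2 was trained to match ωB97M-V/def2-TZVPD.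

Next we walk the path atom by atom. The side of O6 is held by C4 at the outset and by H3 at the finish. The torsion O6-C5-N3-H3 is about -175° at the outset, 67° at the top and about 0° at the finish, and at the top the torsion O6-C5-N3-C4 comes to -65°; it is about -5° at the outset and about 175° at the finish. At the top C4 and H3 straddle the carbonyl plane and lean toward O6. C5-N3 goes from 1.36 Å through 1.43 Å at the top to 1.36 Å. The guess of 1.43 Å for the axis at the transition state met the computed value. The total of the bond angles around N3 moves from 359° through about 340° at the top to 360°. C5-C7 is 1.55 Å at the outset, 1.53 Å at the top and 1.54 Å at the finish, and at the top C5-O6 reads 1.20 Å; it is 1.21 Å at the outset and 1.22 Å at the finish. Our last glance goes to the methylphenyl ring. C4-N3 turns as well on the way: at the outset the tilt about C4-N3, counted from flat, is about 15°, at the top about 15°, at the finish about 85°. Only one of the two ways over the top was computed.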